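In `C[SiH:4](C)[C:2](c1ccccc1F)=[O:8]>>C[SiH:4](C)[O:8][C:2]c1ccccc1F`, the bond to be made is Si4-O8 and the bond to be broken is Si4-C2. As drawn, from left to right, this step is a 1,2-shift of silicon from carbon to oxygen in an acylsilane.

What is the reactant? In `C[SiH:4](C)[C:2](=[O:8])c1ccccc1F`, the carbonyl carbon C2 is double-bonded to O8 and singly bonded to Si4 and to a benzene ring. That ring carries fluorine on the carbon adjacent to the ring carbon bonded to C2. Si4 bears two methyl groups and one hydrogen, which gives it four bonds with the one to C2.

What happens at the reacting atoms? Si4 passes from C2 to O8. C2-O8 drops to a single bond.

What is the product? In `C[SiH:4](C)[O:8][C:2]c1ccccc1F`, O8 bridges Si4 and C2. C2 has two bonds, one to O8 and one to the ring, and carries no hydrogen: as drawn, it is a carbene carbon bearing a siloxy group. No atom carries a formal charge on either side of the reaction.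

The level is B3LYP-D3(BJ)/def2-SVP throughout, and the kind of energy is electronic; the geometries are those optimised in the gas phase, and a solvent model enters by single-point energies on them; a barrier is counted from the reactant at its lowest located minimum. This step's barrier is 37.3 kcal/mol in the gas phase and 37.6 kcal/mol in a conductor-like polarizable continuum model of toluene: the change of medium shifts the barrier by +0.3 kcal/mol. Taking the 105 counted steps of the class together, the barrier shifts by a median of +0.5 kcal/mol, in eight of ten steps by +0.1 kcal/mol to +0.9 kcal/mol; this step belongs to those counted and lies within that span. As for a further step of this class, the class's rule gives that step's barrier in the conductor-like model of toluene as the one in the gas phase plus 0.5 kcal/mol, plus or minus 0.4 kcal/mol, the farthest that the span runs from its median; the margin takes up the spread of the shift: how near a continuum model comes to a real solvent is another matter; the margin of this class is larger than half of its median shift (0.4 kcal/mol against 0.5 kcal/mol): in eight of ten counted steps the barrier shifts the same way, by +0.1 kcal/mol at one end and +0.9 kcal/mol at the other. Taking this step as the case, 37.3 kcal/mol plus 0.5 kcal/mol is 37.8 kcal/mol; computed in the conductor-like model of toluene, the barrier is 37.6 kcal/mol; the gap, 0.2 kcal/mol, lies inside the margin; with nothing added the gap would be 0.3 kcal/mol. B3LYP-D3(BJ)/def2-SVP puts this step's gas-phase barrier too high: on the same geometries ωB97M-V/def2-TZVP gives 29.9 kcal/mol.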